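In `C1C[CH2:6][C@@H:5]2[C@H]1[C@@H:7]2[CH3:4]` a methyl group, C4 carrying H4 among its three hydrogens, sits on the cyclopropane carbon C7, and the ring methylene C6, carrying H6 among its two hydrogens, sits next to the cyclopropane carbon C5. The step as drawn is `C1C[CH2:6][C@@H:5]2[C@H]1[C@@H:7]2[CH3:4]>>C1C[CH:6]=[CH:5][C@H]1[CH:7]=[CH2:4].[H][H]`. What is called its class here: steps of two public data sets, computed anew, whose bonds form, break and change in order between the same elements and in the same pattern as this one's. The reactant is a saturated bicyclic hydrocarbon with no heteroatom and no formal charge. A three-membered ring of C5, C7 and an unlabelled ring-fusion carbon shares one edge with a five-membered ring, which consists of C5, C6, that same unlabelled carbon and two further methylene carbons. C7 bears the methyl group and one hydrogen, C5 bears one hydrogen and is bonded to C6, and the two unlabelled methylene carbons stay as drawn on both sides of the reaction. Three bonds break: C7-C5 in the three-membered ring, C4-H4 in the methyl group and C6-H6 in the five-membered ring. One bond forms, H4-H6, between two hydrogens that sit on the ends of the chain of C4, C7, C5 and C6. At the saddle point the reacting atoms H4, C4, C7, C5, C6 and H6 form a ring of six atoms. C4-C7 rises to a double bond, and C6-C5 rises to a double bond. The product `[CH2:4]=[CH:7][C@@H]1[CH:5]=[CH:6]CC1` is a cyclopentene whose new double bond is C6-C5, and the unlabelled carbon that once closed the three-membered ring now bears a new vinyl group made of C7 and C4. The two hydrogens H4 and H6 leave as `[H][H]`. The geometries come from B3LYP-D3(BJ)/def2-SVP; the barriers, electronic energies in the gas phase, count from the minimum at the reactant end of the path. 67.0 kcal/mol at B3LYP/def2-SVP, 64.3 kcal/mol at B3LYP-D3(BJ)/def2-SVP: this step's barrier moves by -2.7 kcal/mol between the two. Its class, 35 steps computed alike, has a median of -1.8 kcal/mol for that change, with eight of ten from -2.5 kcal/mol to -1.2 kcal/mol: this step lies under the lower end of that span. A next step of this class computed alike: its barrier at B3LYP/def2-SVP plus the class's median, give or take 0.7 kcal/mol, is what to expect at B3LYP-D3(BJ)/def2-SVP: it held in eight of ten or more of these steps. On this step itself 67.0 kcal/mol with the median added gives 65.2 kcal/mol, 0.9 kcal/mol from the 64.3 kcal/mol at B3LYP-D3(BJ)/def2-SVP: outside that allowance; with nothing added the two barriers lie 2.7 kcal/mol apart; this step is itself among the 35 steps counted.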